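`FC(F)(F)[C:4]1=[C:5](C(F)(F)F)[C@:7]2(c3ccco3)O[C@H:6]1[CH:3]=[CH:9]2>>FC(F)(F)[C:4]#[C:5]C(F)(F)F.c1coc(-[c:7]2o[cH:6][cH:3][cH:9]2)c1`

`COC(=O)C[C@:7]12O[C@H:6]([CH:3]=[CH:9]1)[C:4](C(F)(F)F)=[C:5]2C(F)(F)F>>COC(=O)C[c:7]1o[cH:6][cH:3][cH:9]1.FC(F)(F)[C:4]#[C:5]C(F)(F)F`

As drawn, from left to right, either reaction is a retro-Diels-Alder loss of an alkyne from a 7-oxanorbornadiene to a furan.

The two reactants differ at one position, the group on C7: the 2-furyl member carries a furan ring there, joined through a ring carbon next to that ring's oxygen, and the (methoxycarbonyl)methyl member carries a methylene group that bears a methyl ester. The rest of the two molecules is drawn alike. Each is bicyclic, with bridgehead atoms C6 and C7 linked by three bridges: a single oxygen atom, the double bond between C9 and C3, and the double bond between C4 and C5, whose two carbons bear one trifluoromethyl group each. C5 is bonded to C7, and C4 is bonded to C6. In both reactions C7-C5 breaks and C6-C4 breaks. C9-C3 drops to a single bond. C7-C9 rises to a double bond, and C3-C6 rises to a double bond. C7, C9, C3, C6 and the oxygen atom make up the five-membered furan ring. C4-C5 is drawn double in the reactant and triple in the product. The varied group stands directly on C7, a bridgehead at one end of the breaking bond C7-C5, and stays on that atom through the reaction. Both reactions give the same alkyne, with a trifluoromethyl group on each of C4 and C5. The furan from the 2-furyl member is a pair of furan rings joined by a single bond; the furan from the (methoxycarbonyl)methyl member bears the methylene ester side chain on C7.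

For either member a barrier is the height above the reactant at its lowest located minimum; at 1.0 kcal/mol or less a gap counts as too close to call; both levels are asked on one set of geometries, optimised at B3LYP-D3(BJ)/def2-SVP; all barriers here are electronic energies in the gas phase.

For the 2-furyl member the barrier at M06-2X/def2-TZVP is 30.9 kcal/mol, for the (methoxycarbonyl)methyl member it is 34.1 kcal/mol: the two lie 3.2 kcal/mol apart, and the 2-furyl member has the lower barrier.

At ωB97M-V/def2-TZVP the calculation gives 35.5 kcal/mol for the 2-furyl member and 38.2 kcal/mol for the (methoxycarbonyl)methyl member: the 2-furyl member has the lower one, by 2.7 kcal/mol.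

Between M06-2X/def2-TZVP and ωB97M-V/def2-TZVP the two barriers move by +4.6 kcal/mol (the 2-furyl member) and +4.1 kcal/mol (the (methoxycarbonyl)methyl member): the gap (the (methoxycarbonyl)methyl member's barrier less the 2-furyl member's) goes from +3.2 kcal/mol to +2.7 kcal/mol and so moves by 0.5 kcal/mol.

Across 202 counted pairs of 157 reactions in this class, the sizes of the moves have these medians: 3.9 kcal/mol for a barrier, 0.2 kcal/mol for a gap; for eight of ten gaps the move is 0.4 kcal/mol or less; the order that is called at M06-2X/def2-TZVP, in 83 pairs, stands at ωB97M-V/def2-TZVP in 77, is turned round in none and is too close to call in 6; this pair is one of those counted.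

For a further pair of this class, the gap at M06-2X/def2-TZVP carries over to ωB97M-V/def2-TZVP as it is, within 0.4 kcal/mol in eight cases of ten; the barriers themselves move at least twice as far: 3.9 kcal/mol in the median against 0.2 kcal/mol; none of these numbers says how accurate either level is.

The gap of this pair moves by 0.5 kcal/mol, which lies beyond the 0.4 kcal/mol of eight in ten; and the order stands: the lower barrier is the 2-furyl member's at M06-2X/def2-TZVP and at ωB97M-V/def2-TZVP.

How often such an estimate holds was counted on some computed cases of the class; for further cases it may hold less often.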